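The forecaster could see the drawn structures, the list of bonds that change, the level of theory and the medium; no energy, length or bond order of the calculation was available to it. The reaction is `O=[CH:1][CH2:7][C@H:3]1CO1>>C1O[CH2:3]1.O=[C:1]=[CH2:7]`. The reactant `O=[CH:1][CH2:7][C@H:3]1CO1` carries an aldehyde group at C1, a methylene carbon C7 next to it, and an epoxide ring whose carbon C3 is bonded to C7. On the product side stand `C1[CH2:3]O1` and `[CH2:7]=[C:1]=O`. Between the two drawings C7-C3 breaks, C7-H7 breaks and C3-H7 forms, C1-H1 breaks and C7-H1 forms. The three-membered ring is drawn unchanged on both sides.

From these structures the forecaster reasoned that nothing in the arrangement should make the barrier a low one. It reasoned that H1 has neither acidic nor hydridic character and would have to shift to the neighbouring carbon in a three-centre geometry of poor overlap. A second hydrogen shift onto the ring carbon was expected to be demanded by the same transition state that holds the cleavage of the carbon-carbon bond. The forecaster argued that the ring would offer no relief, since it was expected to be kept in the product. The barrier was therefore expected in the range that the forecaster thought typical of double hydrogen shifts with bond cleavage. The forecaster judged the products to be above the reactant in energy and concluded that the transition state should be late, with both new bonds to hydrogen expected close to their final lengths. It guessed that C3-H7 would be only somewhat stretched and that C7-H1 would be somewhat longer than that, because the forecaster thought the shift onto the developing ketene carbon the more demanding one.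

The geometry of the saddle point comes before the energies. The calculation gives C3-H7 at 1.14 Å and C7-H1 at 1.84 Å and C7-H7 at 1.57 Å and C1-H1 at 1.16 Å and C7-C3 at 2.46 Å at the transition state, with a single imaginary frequency of 457i cm-1. For reference, the calculation gives C3-H7 measuring 1.09 Å in the products as the data set optimised them together and C7-H1 measuring 1.08 Å. On the side of the bonds that break, it gives C7-C3 measuring 1.50 Å in the reactant as the data set optimised it and C1-H1 measuring 1.11 Å.

Lengths alone do not say how much bonding is left, and for that a convention is needed: the charges are IAO charges and the bond orders are of Wiberg's kind, in the IAO basis, at B3LYP-D3(BJ)/def2-SVP on the data set's geometries. For the new bonds to hydrogen, the bond order of C3-H7 at the transition state, 0.74, is larger than that of C7-H1, 0.13. For the old bonds to these hydrogen atoms, the bond order of C1-H1 at the transition state, 0.73, is larger than that of C7-H7, 0.21. The carbon-carbon bond that breaks shows a bond order of 0.16 for C7-C3 at the transition state, and the calculation gives a bond order of 1.41 for C1-C7. Expressed as shares of each bond's own change, C3-H7 stands at 78% of its change in bond order, and C7-H1 stands at 14% of its change in bond order. Among the breaking bonds, C7-C3 stands at 84% of its change in bond order, and C1-H1 stands at 19% of its change in bond order. As an average over the set, the several forming and breaking bonds have made 55% of their change in bond order on average.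

For the energies one convention holds throughout: unless something else is named, an energy here is an electronic energy with zero-point energy at ωB97X-D3/def2-TZVP in the gas phase, and a barrier is counted from the reactant as the data set optimised it. The energies at ωB97X-D3/def2-TZVP are those of the data set of Grambow, Pattanaik and Green; the set checked that the motion of the imaginary mode fits the bonds that change and reports no path followed down from the saddle point; bond orders, charges and any energy named at B3LYP-D3(BJ)/def2-SVP are ours, on the data set's geometries. The calculation gives a 93.8 kcal/mol barrier in electronic energy with zero-point energy at ωB97X-D3/def2-TZVP in the gas phase (above the reactant as the data set optimised it). Between the two sides it gives a reaction energy of 17.5 kcal/mol in electronic energy with zero-point energy at ωB97X-D3/def2-TZVP in the gas phase (between the two sides as the data set optimised them). For the back reaction it gives a 76.3 kcal/mol reverse barrier in electronic energy with zero-point energy at ωB97X-D3/def2-TZVP in the gas phase (above the products as the data set optimised them together, as one complex).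

The verdicts can now be taken item by item. On the height of the barrier, the blind forecast of 88.0 kcal/mol for the barrier in electronic energy with zero-point energy at ωB97X-D3/def2-TZVP in the gas phase (above the reactant as the data set optimised it) came out 5.8 kcal/mol too low. On the position of the saddle point, the blind forecast that the transition state would be late does not hold: the saddle point is central. On the bond from the ring carbon to its new hydrogen, the blind forecast of 1.40 Å for C3-H7 at the transition state came out 0.26 Å too long. On the bond from the methylene carbon to the aldehyde hydrogen, the forecast of 1.45 Å for C7-H1 came out 0.39 Å too short.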